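`FC(F)(F)[C:5]#[N+:9][S-:8].C1CC[C:2](=[O:1])C1`

Which bonds have to be made and which broken here: what happens between C5 and C2, between S8 and O1, between C5 and N9, and between C2 and O1? Read the answer off the step as drawn: `FC(F)(F)[C:5]#[N+:9][S-:8].C1CC[C:2](=[O:1])C1>>FC(F)(F)[C:5]1=[N:9][S:8][O:1][C:2]12CCCC2`. As drawn, from left to right, this step is a 1,3-dipolar cycloaddition of a nitrile sulfide to a carbonyl group. This way round is one of two ways in which these two partners could add; calculation alone does not settle which way such partners take in an experiment.

Take the left side, where you have two molecules. The nitrile sulfide is `FC(F)(F)[C:5]#[N+:9][S-:8]`. Its C5-N9 bond is drawn triple, N9 carries a formal positive charge, and S8, at the end of the chain, carries a formal negative charge. What sits at the reacting carbon? C5 bears the trifluoromethyl group. The partner, `[O:1]=[C:2]1CCCC1`, is cyclopentanone, a ketone with a five-membered ring. Its carbonyl carbon is C2, a ring atom, and its carbonyl oxygen is O1.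

And the right side? You have one molecule, `FC(F)(F)[C:5]1=[N:9][S:8][O:1][C:2]12CCCC2`, a spiro compound in which two five-membered rings share one carbon atom. That shared atom is C2. What is new? C5-C2 forms, and S8-O1 forms. What is gone? The double bond C2-O1 drops to a single bond, and the triple bond C5-N9 is drawn double on the product side. The formal charges on N9 and S8 are gone as well.

A single level serves throughout, B3LYP-D3(BJ)/def2-SVP in the gas phase, for geometries and harmonic frequencies too; in this class two molecules become one; each reaction energy is the difference between the separate, relaxed molecules of the two sides: what the product side has, less what the reactant side has. This step's reaction energy: -21.3 kcal/mol in electronic energy, -18.0 kcal/mol with zero-point energy; the correction is +3.3 kcal/mol. Every vibration keeps some energy even at absolute zero, its zero-point energy; one molecule made from two has more vibrations than the two had together. Whatever the class, over 22,029 computed steps in which two molecules become one, the largest with 28 non-hydrogen atoms, around a median of +4.5 kcal/mol, four in five of the corrections lie from +3.4 kcal/mol to +5.6 kcal/mol; a step of an unknown class can go by this: add 4.5 kcal/mol to its electronic reaction energy, give or take 1.1 kcal/mol. That count is mostly of cycloadditions, though, and a whole class of any kind can lie outside its margin. Within the class, over 63 counted steps, the correction has its median at +3.7 kcal/mol; +3.1 kcal/mol to +4.6 kcal/mol holds four of five; this step's own correction lies inside that range. The class's rule gives a further step's reaction energy with zero-point energy as its electronic reaction energy plus 3.7 kcal/mol, give or take 0.9 kcal/mol, that range's farthest reach from its median; such a margin covers the correction alone and says nothing of how accurate either reaction energy is. The coarser rule, worked on this step, gives -16.8 kcal/mol where the calculation has -18.0 kcal/mol: 1.2 kcal/mol apart, outside the coarser rule's margin of 1.1 kcal/mol. With the class's median instead, -21.3 kcal/mol plus 3.7 kcal/mol makes -17.6 kcal/mol, 0.4 kcal/mol away from the computed -18.0 kcal/mol, inside the class's margin of 0.9 kcal/mol; here the class's rule comes nearer. B3LYP-D3(BJ)/def2-SVP puts this step's electronic reaction energy too high: on the same geometries ωB97M-V/def2-TZVP gives -33.1 kcal/mol.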